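I start with the drawing. `C[CH:4](C)[S:5][S@@:8](c1c(F)c(F)c(F)c(F)c1F)=[O:3]>>C[C:4](C)=[S:5].Fc1c(F)c(F)c([S:8][OH:3])c(F)c1F` S8 carries three things here: O3, S5 and the pentafluorophenyl ring, six ring carbons with five fluorines. S5 leads on to C4, and C4 carries two methyl groups and H4. Now the partner. `C[CH:4](C)[S:5][S@:8](C(F)(F)F)=[O:3]>>C[C:4](C)=[S:5].FC(F)(F)[S:8][OH:3]` I read it atom by atom. The same chain runs from C4 through S5 to S8, with the same O3 on S8. One group is swapped: the trifluoromethyl group stands on S8 in place of the ring. In both, a carbon is what joins the group to S8.

What has to happen? H4 leaves C4 and lands on O3. H4-O3 forms. H4-C4 breaks. S5-S8 breaks. C4-S5 rises to a double bond. S8-O3 drops to a single bond. I trace the atoms H4, C4, S5, S8 and O3, and they close a ring of five atoms.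

Where is the change, then? It sits directly on S8, a reacting atom that loses a bond. That leaves me three questions. What does the swap do to the barrier? What do the bonds look like at each transition state? Where does each reaction end?

I take the barrier now, and I fix the terms for it: here the level is ωB97M-V/def2-TZVP//B3LYP-D3(BJ)/def2-SVP in the gas phase, energies are told in electronic energy and a barrier is measured from the reactant at its lowest located minimum, save where something else is named. With that settled, from the trifluoromethyl member to the pentafluorophenyl member the barrier in electronic energy above the reactant at its lowest located minimum at ωB97M-V/def2-TZVP//B3LYP-D3(BJ)/def2-SVP in the gas phase goes down by 1.8 kcal/mol, from 28.9 kcal/mol to 27.1 kcal/mol.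

On to the transition states. For the bonds, bond orders are Wiberg bond orders in the IAO basis, at B3LYP-D3(BJ)/def2-SVP. The group stands on S8. The bond to ask about is S5-S8, and I hold it against H4-C4: at the transition state of the pentafluorophenyl member, S5-S8 and H4-C4 are about equally far along. Then I turn to the one bond that forms, in the same member: H4-O3 and H4-C4 are about equally far along at the transition state of the pentafluorophenyl member. I move to the trifluoromethyl member and take its three bonds as a set: H4-O3, H4-C4 and S5-S8 are about equally far along at the transition state of the trifluoromethyl member. Where do the two saddle points stand on their paths? In the calculation, the transition state is central in both members. I put the geometries side by side, and the two members are about the same in the H4-O3 distance, the H4-C4 distance, the S5-S8 distance, the mean share of their change in bond order that the three forming and breaking bonds have made and the synchronicity, all at the transition state.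

Now the far end of the step, with the two products of each reaction apart. Here the reaction energy in electronic energy between the separate, relaxed molecules of the two sides at ωB97M-V/def2-TZVP//B3LYP-D3(BJ)/def2-SVP in the gas phase for the pentafluorophenyl member, 9.3 kcal/mol, is lower than that for the trifluoromethyl member, 11.3 kcal/mol.

One more look at the barrier: the barrier in electronic energy above the reactant at its lowest located minimum at B3LYP-D3(BJ)/def2-SVP in the gas phase for the pentafluorophenyl member, 15.3 kcal/mol, is lower than that for the trifluoromethyl member, 16.4 kcal/mol.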